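The forecaster thought that the substituents on these two molecules were weak perturbations. We put them on the board with their product: `C[N:6]=[N+:9]=[N-:2].Fc1cccc(C[C:8]#[CH:4])c1>>C[n:6]1[n:9][n:2][c:8](Cc2cccc(F)c2)[cH:4]1`. As drawn, from left to right, this step is a 1,3-dipolar cycloaddition of an azide to an alkyne. Partner A is `C[N:6]=[N+:9]=[N-:2]`, which bears N2, N6 and N9, and partner B is `[CH:4]#[C:8]Cc1cccc(F)c1`, which bears C4 and C8.

Let us read the drawing slowly, atom by atom. N6 carries the methyl group, N9 carries the formal positive charge and N2 carries the formal negative one. C4 is the alkyne carbon that bears hydrogen, and C8 bears a methylene group that leads on to the fluorinated benzene ring. On the right of the arrow N6 is joined to C4 and N2 is joined to C8. Two bonds form, N6-C4 and N2-C8, and the three nitrogens and the two alkyne carbons end up in a five-membered ring.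

Now we follow the forecaster's reasoning from these structures. The forecaster reasoned that the methyl group would perturb the azide only slightly. It reasoned that a saturated carbon would keep the fluorinated ring out of conjugation with the triple bond. It expected only a mild inductive pull from that ring. The forecaster concluded that the barrier should be that of a plain pair with no special activation. It reasoned that the complex of the two partners would have to give back its stabilisation on the way up.

The forecaster judged C4 to be the less encumbered alkyne carbon. It expected N6-C4 to be somewhat shorter at the transition state than N2-C8. The forecaster pictured a saddle point with the alkyne only mildly bent and the azide only slightly distorted. It reasoned that the large release of energy on reaching the product would place the transition state early.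

Now we leave the reasoning and turn to the calculation. One convention goes on the board at this point: unless something else is named, an energy here is an electronic energy at ωB97M-V/def2-TZVP on geometries from B3LYP-D3(BJ)/def2-SVP in the gas phase and a barrier is counted from the complex of the two partners. How high is the climb? On the geometries optimised at B3LYP-D3(BJ)/def2-SVP, the saddle point's and those of the minima on both sides, the barrier in electronic energy above the complex of the two partners in the gas phase comes to 18.8 kcal/mol at B3LYP-D3(BJ)/def2-SVP, 21.2 kcal/mol at B3LYP-D3(BJ)/def2-TZVP, 25.1 kcal/mol at M06-2X/def2-TZVP, 24.9 kcal/mol at ωB97X-D/def2-TZVP and 22.9 kcal/mol at ωB97M-V/def2-TZVP. The blind forecast of 23.5 kcal/mol for the barrier in electronic energy above the complex of the two partners at ωB97M-V/def2-TZVP//B3LYP-D3(BJ)/def2-SVP in the gas phase was 0.6 kcal/mol too high, which counts as a hit. Beyond the saddle point lies a reaction energy that comes to -73.2 kcal/mol in electronic energy between the minima at the two ends of the path at ωB97M-V/def2-TZVP//B3LYP-D3(BJ)/def2-SVP in the gas phase.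

How long are the two new contacts at the top of that climb? The optimised structure has N6-C4 measuring 2.17 Å at the transition state. The forecast of 2.15 Å for N6-C4 was 0.02 Å too short, which counts as a hit. On the other side of the forming ring we find N2-C8 measuring 2.21 Å. The forecast of 2.28 Å for N2-C8 was 0.07 Å too long, which counts as a hit. For scale, we write beside them N6-C4 measuring 1.36 Å at the product end of the path and N2-C8 measuring 1.36 Å.

Lengths alone leave us short of a full description, and we want the electrons too. A second convention belongs on the board here: bond orders are Wiberg bond orders in the IAO basis and charges are IAO charges, at B3LYP-D3(BJ)/def2-SVP. The new contacts carry N6-C4 with a bond order of 0.29 at the transition state and N2-C8 with a bond order of 0.28. Inside the two partners we find N6-N9 with a bond order of 1.47, N9-N2 with a bond order of 2.12 and C4-C8 with a bond order of 2.54. What about charge passing between the two molecules? We read a net charge of 0.00 e on partner A at the transition state and a net charge of 0.00 e on partner B at the transition state.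

Next we look at the motion across the saddle point, which has a single imaginary frequency of 408i cm-1. N6-C4 makes up 42% of the stretching of the two forming bonds in the imaginary mode, and N2-C8 makes up 58% of the stretching of the two forming bonds in the imaginary mode. The path has a single stage, and along the path N6-C4 and N2-C8 change together. The calculation also gives a synchronicity of 0.96 at the transition state.

One question remains on the board: how far have the new bonds come? N6-C4 has made 23% of its change in bond order at the transition state, and N2-C8 has made 21% of its change in bond order. The two forming bonds have made 22% of their change in bond order on average. The blind forecast that the transition state would be early holds: the transition state is early.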